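Before any number is trusted, it pays to see what the drawing alone commits us to. The reactant is `[H]/N=[C:3](\[N:4]=[O:9])[CH:5]=C`. Its centre is C3, which carries three groups: an imine nitrogen with its hydrogen, the nitroso group made of N4 and O9, and a vinyl group attached through C5. The product is `C=[CH:5][N:4]([O-:9])[C:3]#[NH+]`. Here the vinyl group sits on N4, which still holds O9 and C3, and C3 keeps only N4 and the terminal nitrogen as neighbours. O9 is drawn with a negative formal charge and the terminal nitrogen with a positive one.

So the vinyl group moves from C3 to the neighbouring N4. The bond N4-C5 forms, and the bond C3-C5 breaks. C3, N4 and C5 are the three atoms that make up a ring at the transition state, while N4-O9 lies outside that ring.

What has to be known, then? Where do the atoms of the triangle stand at the start of the stretch in which the bonds change, and what is the energy there? Where on that stretch does the transition state come? How far have the two bonds to C5 come at that point? And how high is the barrier?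

Two conventions must be fixed, or the figures mean nothing. On the energies, the level is B3LYP-D3(BJ)/def2-SVP in the gas phase and the energies are given in electronic energy, unless something else is named; a barrier is counted from the minimum at the reactant end of the path. On the bonds, the bond orders are of Wiberg's kind, in the IAO basis.

Now the reactant end. The thing to look at is the distance from C5 to N4, set beside the bond that still ties C5 to C3. In the calculation, at 1% of the stretch of the path in which the bonds change the electronic energy at B3LYP-D3(BJ)/def2-SVP in the gas phase is 13.6 kcal/mol above the minimum at the reactant end of the path, with N4-C5 at 2.28 Å (bond order 0.04), C3-C5 at 1.49 Å (0.98).

The next thing to ask is whether the path contains a pause anywhere. By the computed profile, along the path the bonds change in one stage. That leaves a single place of interest further on, the top.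

As for its position, the transition state comes at 53% of the stretch of the path in which the bonds change. At that point C5 has two partners, and the same two distances and bond orders are what to read: at 53% of the stretch of the path in which the bonds change the electronic energy at B3LYP-D3(BJ)/def2-SVP in the gas phase is 56.6 kcal/mol above the minimum at the reactant end of the path, with N4-C5 at 1.67 Å (bond order 0.61), C3-C5 at 1.80 Å (0.45).

Which of the two bonds has come further there? N4-C5 and C3-C5 are about equally far along at the transition state. A sceptic also wants a finer marker for each bond along the stretch: N4-C5 reaches half of its change at 46% of the stretch of the path in which the bonds change, and C3-C5 reaches half of its change at 48% of that stretch.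

And how is the top to be classed? Judged by how far the bond changes have come, the transition state is late.

The height remains. For the shift of the vinyl group the path yields a barrier of 56.6 kcal/mol in electronic energy above the minimum at the reactant end of the path at B3LYP-D3(BJ)/def2-SVP in the gas phase. One functional is one opinion, and a second one on the same geometry returns a barrier of 59.2 kcal/mol in electronic energy above the minimum at the reactant end of the path at ωB97M-V/def2-TZVP//B3LYP-D3(BJ)/def2-SVP in the gas phase.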